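`Cl[C:7]([CH:2]=[CH2:6])=[CH2:8].O=C/[CH:1]=[CH:5]/Cl`

The two reactions share one diene, `[CH2:6]=[CH:2][C:7](=[CH2:8])Cl`, with chlorine on C7 and methylene ends at C6 and C8. Its partner has an aldehyde group on C1 and, on C5, the group that varies: chlorine in `O=C/C=C/Cl`, a trifluoromethyl group in `O=C/C=C/C(F)(F)F`. Drawn with labels, the chloro member is `Cl[C:7]([CH:2]=[CH2:6])=[CH2:8].O=C/[CH:1]=[CH:5]/Cl>>O=C[C@H:1]1[CH2:8][C:7](Cl)=[CH:2][CH2:6][C@@H:5]1Cl`, and the trifluoromethyl member is `Cl[C:7]([CH:2]=[CH2:6])=[CH2:8].O=C/[CH:1]=[CH:5]/C(F)(F)F>>O=C[C@@H:1]1[CH2:8][C:7](Cl)=[CH:2][CH2:6][C@H:5]1C(F)(F)F`. Two bonds form, C6-C5 and C8-C1, and a ring closes. C2-C7 rises to a double bond, and C1-C5, C2-C6 and C7-C8 drop to single bonds. The changed group sits directly on C5, an atom that gains a bond, and the aldehyde group sits on C1, the other atom of the partner that gains one.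

What should the swap at C5 do to the barrier? The forecaster reasoned that a chloro group would withdraw by induction and give some electron density back through its lone pairs. It reasoned that a trifluoromethyl group would have no lone pair to give and would pull through its three fluorines. The forecaster expected a stronger electrophile from this group. The forecaster expected the size of the trifluoromethyl group to take back part of that gain. The forecaster concluded that the trifluoromethyl member would still have the lower barrier and put a figure on the gap.

Barriers are counted from the separated molecules; unless something else is named they are given in electronic energy, in the gas phase, at ωB97M-V/def2-TZVP//B3LYP-D3(BJ)/def2-SVP. The blind forecast that the trifluoromethyl member would have the lower barrier holds: the barrier in electronic energy above the separated molecules at ωB97M-V/def2-TZVP//B3LYP-D3(BJ)/def2-SVP in the gas phase for the trifluoromethyl member, 14.7 kcal/mol, is lower than that for the chloro member, 19.3 kcal/mol. On the size of the gap, the blind forecast of 1.5 kcal/mol for the gap by which the trifluoromethyl member would lie below the other, both barriers taken in electronic energy above the separated molecules at ωB97M-V/def2-TZVP//B3LYP-D3(BJ)/def2-SVP in the gas phase, came out 3.1 kcal/mol too small. From one member to the other, the barrier in electronic energy above the separated molecules at ωB97M-V/def2-TZVP//B3LYP-D3(BJ)/def2-SVP in the gas phase of the chloro member lies 4.6 kcal/mol above that of the trifluoromethyl member.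

What do the transition states of the two members show at the reacting atoms? In both members the transition state is exo, with the aldehyde carbonyl group s-cis to the reacting C1-C5 double bond and the reacting atoms in a ring of six. The bond orders are of Wiberg's kind, in the IAO basis and the charges are IAO charges, at B3LYP-D3(BJ)/def2-SVP. On position along the path, the transition state is early in both members. C5 carries the changed group, and C6-C5 is the new bond there. C8-C1 is the new bond at the aldehyde end. Across the new bonds, the two members are about the same in the share of its change in bond order that C6-C5 has made, the share of its change in bond order that C8-C1 has made, the charge on C6, the charge on C8 and the charge on C1, all at the transition state. The atom that bears the changed group remains. On C5 itself, the charge on C5 at the transition state of the chloro member, -0.10 e, is more positive than that at the transition state of the trifluoromethyl member, -0.16 e.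

Where does the step end? The ring products are `O=C[C@H:1]1[CH2:8][C:7](Cl)=[CH:2][CH2:6][C@@H:5]1Cl` and `O=C[C@@H:1]1[CH2:8][C:7](Cl)=[CH:2][CH2:6][C@H:5]1C(F)(F)F`, each with chlorine on C7 and its varied group on C5. For the whole step, the reaction energy in electronic energy between the separate, relaxed molecules of the two sides at ωB97M-V/def2-TZVP//B3LYP-D3(BJ)/def2-SVP in the gas phase for the chloro member, -48.3 kcal/mol, is higher than that for the trifluoromethyl member, -50.6 kcal/mol.

The method of the optimisation also yields barriers of its own, and the barrier in electronic energy above the separated molecules at B3LYP-D3(BJ)/def2-SVP in the gas phase for the trifluoromethyl member, 7.3 kcal/mol, is lower than that for the chloro member, 12.5 kcal/mol.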